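The drawn structures come first: `c1(ccccc1)NC(=O)/[CH:7]=[CH:9]/c1cccc(c1)[N+](=O)[O-].[CH:2]1[CH:3]=[CH:5]C[CH:8]=1.S=C(NC1CCCCC1)Nc1cc(cc(C(F)(F)F)c1)C(F)(F)F>>N(C(=O)[C@H:7]1[C@@H:8]2[CH:2]=[CH:3][C@@H:5](C2)[C@@H:9]1c1cccc(c1)[N+](=O)[O-])c1ccccc1.C1CC(CCC1)NC(Nc1cc(cc(C(F)(F)F)c1)C(F)(F)F)=S`. The substrate carries an amide carbonyl on C7 and a ring with a nitro group on C9, and these two carbons share the alkene double bond. In the cyclopentadiene, C5 and C8 stand at the two ends of the diene, and a methylene carbon joins them. The aryl cyclohexyl thiourea stands unchanged on both sides of the arrow. Two bonds must form, C9-C5 and C7-C8. In the drawn product C7-C9, C5-C3 and C2-C8 are single bonds, and C3-C2 is a double bond. In kind, the step is a Diels-Alder reaction of an unsaturated carbonyl compound with a thiourea beside it.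

What has to be known? How high the barrier stands, and how long the two forming bonds are at the saddle point. The forecaster had the drawings, the bonds that change, the method and the questions, but no number. The forecaster reasoned that the amide would be a weak acceptor on its own, with nitrogen donation offsetting the pull of the carbonyl. It thought that the thiourea should sit on the carbonyl oxygen and restore some of that pull. The forecaster argued that the aryl group at C9 should cost conjugation and make this alkene slower than a simple acrylic derivative. It judged that association of the partners should give the barrier no help. The forecaster reasoned that substitution at C9 should add to the barrier, and that activation by the thiourea should take a share away. For the lengths, the forecaster reasoned that the polarised carbonyl should make C9 the electrophilic end, so C9-C5 should be the shorter of the two forming bonds. It expected only a moderate gap, since the aryl group at C9 should partly balance that polarisation.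

How high, then, is the barrier? The scale is gas-phase electronic energy, from the reactant-side minimum; at the start of the path the molecules form one complex. A neural network potential named OrbMol v2 produced the geometries and energies. The potential was trained to match ωB97M-V/def2-TZVPD. A small network taught on related steps at the potential's target DFT level corrected both geometries and energies. The step comes with an activation barrier of 20.3 kcal/mol. The blind guess of 20.0 kcal/mol for the barrier ended up 0.3 kcal/mol too low. For the step as a whole, the computation shows a reaction energy that comes to -18.5 kcal/mol, between the two end minima, with the products still together as one complex. A single arrangement and conformer of the partners was followed, and a lower one is not ruled out.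

What do the bonds look like at the saddle point? Wiberg bond orders are those of GFN2-xTB. The two forming bonds appear as C9-C5 with a bond order of 0.35 in the transition structure and C7-C8 with a bond order of 0.29. The alkene of the substrate contributes C7-C9 with a bond order of 1.42. The cyclopentadiene ring contributes C5-C3 with a bond order of 1.43, C3-C2 with a bond order of 1.42 and C2-C8 with a bond order of 1.47.

And how long are the forming bonds? As a yardstick, the product has a C9-C5 distance of 1.57 Å in the path's last minimum and a C7-C8 distance of 1.58 Å at the end of the path. The calculation then places a C9-C5 distance of 2.14 Å at the saddle point; the forecast of 2.13 Å for C9-C5 came out 0.01 Å too short. The remaining bond comes with C7-C8 at 2.27 Å in the transition state; the guess of 2.32 Å for C7-C8 ended up 0.05 Å too long. The drawing leaves out a hydrogen bond from a hydrogen on nitrogen of the aryl cyclohexyl thiourea to a carbonyl oxygen, present at all three points. A hydrogen bond that is not drawn joins another hydrogen on nitrogen of the aryl cyclohexyl thiourea to a carbonyl oxygen at all three points. The carbonyl group on the alkene lies away from the diene (exo), and the other approach is not told here.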